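Look first at the two reactants as drawn, `[CH2:3]=[CH:2][O:9][CH2:6]/[CH:5]=[CH:8]\c1ccc(O)cc1` and `[CH2:3]=[CH:2][O:9][CH2:6]/[CH:5]=[CH:8]\CC#N`. What sits on the reacting atoms? In both you find a vinyl group, C2 and C3, on O9, then the methylene carbon C6, and then a double bond from C5 to C8. C3-C8 forms and O9-C6 breaks, and the six reacting atoms make up a chair transition state. Where does the one change sit? On C8, an atom that gains a bond. The 4-hydroxyphenyl member has its ring attached directly to C8, and the cyanomethyl member has a methylene carbon there that carries the cyano group.

What would you expect from the structures alone? The forecaster reasoned that the 4-hydroxyphenyl ring conjugates with the C5-C8 double bond in the reactant. It expected that conjugation to be largely sacrificed as C8 becomes tetrahedral, which should raise the barrier. The forecaster thought a ring held pseudoaxial in the chair would also meet repulsion. The cyanomethyl arm should have no conjugation to lose, and it could rotate its cyano end away from the forming ring. The forecaster concluded that the cyanomethyl member should have the lower barrier, and it guessed a figure for the gap.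

Barriers are counted from the reactant at its lowest located minimum; unless something else is named they are given in electronic energy, in the gas phase, at ωB97M-V/def2-TZVP//B3LYP-D3(BJ)/def2-SVP. The blind forecast that the cyanomethyl member would have the lower barrier holds: the barrier in electronic energy above the reactant at its lowest located minimum at ωB97M-V/def2-TZVP//B3LYP-D3(BJ)/def2-SVP in the gas phase for the cyanomethyl member, 33.3 kcal/mol, is lower than that for the 4-hydroxyphenyl member, 36.1 kcal/mol. As to the size of the gap, the blind forecast of 2.5 kcal/mol for the gap by which the cyanomethyl member would lie below the other, both barriers taken in electronic energy above the reactant at its lowest located minimum at ωB97M-V/def2-TZVP//B3LYP-D3(BJ)/def2-SVP in the gas phase, came out 0.3 kcal/mol too small, which counts as a hit. From one member to the other, then, the barrier in electronic energy above the reactant at its lowest located minimum at ωB97M-V/def2-TZVP//B3LYP-D3(BJ)/def2-SVP in the gas phase of the 4-hydroxyphenyl member lies 2.8 kcal/mol above that of the cyanomethyl member.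

Now you turn to the two transition states. The group stands on C8. What about C3-C8, the bond that forms at that atom? C3-C8 at the transition state of the 4-hydroxyphenyl member, 2.44 Å, is longer than that bond at the transition state of the cyanomethyl member, 2.36 Å.

For what comes next, by bond order is meant the Wiberg bond order in the IAO basis, at B3LYP-D3(BJ)/def2-SVP. How far has each bond come? The mean share of their change in bond order that the two forming and breaking bonds have made at the transition state of the cyanomethyl member, 42%, and that at the transition state of the 4-hydroxyphenyl member, 44%, are about the same. Within each member, which bond has moved on further? At the transition state of the cyanomethyl member, O9-C6 is further along than C3-C8, and O9-C6 is further along than C3-C8 at the transition state of the 4-hydroxyphenyl member. How evenly do the two bonds change? The synchronicity at the transition state of the cyanomethyl member, 0.74, is larger than that at the transition state of the 4-hydroxyphenyl member, 0.64. Where do the transition states sit between reactant and product? The transition state is central in both members.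

Where does each step end? The reaction energy in electronic energy between the separate, relaxed molecules of the two sides at ωB97M-V/def2-TZVP//B3LYP-D3(BJ)/def2-SVP in the gas phase for the cyanomethyl member, -19.7 kcal/mol, is lower than that for the 4-hydroxyphenyl member, -13.6 kcal/mol. And what do you get from the method that made the geometries? The barrier in electronic energy above the reactant at its lowest located minimum at B3LYP-D3(BJ)/def2-SVP in the gas phase for the cyanomethyl member, 27.8 kcal/mol, is lower than that for the 4-hydroxyphenyl member, 30.4 kcal/mol.

That leaves the bond that breaks. O9-C6 at the transition state of the cyanomethyl member, 1.91 Å, is shorter than that bond at the transition state of the 4-hydroxyphenyl member, 1.99 Å. Does this distance go along with the barrier here?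

In this pair the lower barrier in electronic energy above the reactant at its lowest located minimum at ωB97M-V/def2-TZVP//B3LYP-D3(BJ)/def2-SVP in the gas phase goes with the shorter O9-C6 distance at the transition state.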